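Two bonds have to be made in `C/[N:6]=[N+:2](\C)[N-:1]C.O=[N+]([O-])[CH:9]=[CH2:3]>>C[N:6]1[N:2](C)[N:1](C)[C@@H:9]([N+](=O)[O-])[CH2:3]1`: N6-C3 and N1-C9, and none has to break outright. N6-N2 drops to a single bond, and C3-C9 drops to a single bond. The step drawn here, read from left to right, is a 1,3-dipolar cycloaddition of an azimine to an alkene.

The azimine `C/[N:6]=[N+:2](\C)[N-:1]C` is a chain of three nitrogens, N6, N2 and N1, and each of them bears a methyl group. N2 carries the formal positive charge and N1 the formal negative charge. N2 is the middle atom of the chain and forms neither new bond. In the alkene `[CH2:3]=[CH:9][N+](=O)[O-]`, C9 bears the nitro group and one hydrogen, and C3 is the methylene end. Each new bond joins a nitrogen to a carbon: N6 to C3, and N1 to C9. The drawn molecule `C[N:6]1[CH2:3][C@H:9]([N+](=O)[O-])[N:1](C)[N:2]1C` therefore holds a ring of five atoms, N6, N2, N1, C9 and C3, with the nitro group on C9. The calculation follows the endo path, with the nitro group as the reference group.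

Here energies are given in electronic energy at B3LYP-D3(BJ)/def2-SVP in the gas phase and a barrier is counted from the complex of the two partners, unless something else is named. Further, by bond order is meant the Wiberg bond order in the IAO basis.

Where on the way does the transition state lie? The transition state is reached at 25% of the stretch of the path in which the bonds change.

How high does the path climb to reach it? In the calculation the step has a barrier that comes to 2.6 kcal/mol in electronic energy above the complex of the two partners at B3LYP-D3(BJ)/def2-SVP in the gas phase. Beside it stands a barrier that comes to 4.4 kcal/mol in electronic energy above the complex of the two partners at ωB97M-V/def2-TZVP//B3LYP-D3(BJ)/def2-SVP in the gas phase.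

The bonds to look at are N6-C3 and N1-C9. 25% of the way along the stretch of the path in which the bonds change, the electronic energy at B3LYP-D3(BJ)/def2-SVP in the gas phase lies 2.6 kcal/mol above the complex of the two partners; N6-C3 measures 1.93 Å (bond order 0.48), N1-C9 measures 2.54 Å (0.14).

How far have N6-C3 and N1-C9 come at the transition state? At the transition state the two forming bonds stand, on average, at 26% of their change in bond order; under 40% counts as early and over 60% as late, so it is early; the per cent of the stretch measures something else, the place on the way.

Which of the two new bonds has come further there? At the transition state, N1-C9 is less advanced than N6-C3.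

Do N6-C3 and N1-C9 change together, or one after the other? Along the path N1-C9 lags behind N6-C3. The place of each bond on the way is this: N6-C3 is half changed at 28% of the stretch of the path in which the bonds change, and N1-C9 is half changed at 76% of that stretch. The path runs in two stages through a single transition state, with no minimum between them.

The bond to look at now is N1-C9, with N6-C3 beside it. 99% of the way along the stretch of the path in which the bonds change, the electronic energy at B3LYP-D3(BJ)/def2-SVP in the gas phase lies 19.3 kcal/mol below the complex of the two partners; N6-C3 measures 1.47 Å (bond order 0.98), N1-C9 measures 1.49 Å (0.97). From the point at 99% of that stretch the energy has 8.3 kcal/mol yet to fall to the minimum at the product end of the path. The calculation gives a reaction energy that comes to -27.6 kcal/mol in electronic energy between the minima at the two ends of the path at B3LYP-D3(BJ)/def2-SVP in the gas phase.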